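How high is the barrier when two chloroketene molecules join into a ring, and how much does that figure depend on the surroundings?

The bonds to make and break can be read from the labelled reaction, `O=[C:6]=[CH:5]Cl.ClC=[C:2]=[O:4]>>O=[C:6]1[C@@H:5](Cl)/[C:2](=C\Cl)[O:4]1`. Two bonds have to be made: C5-C2 forms, and C6-O4 forms. No bond has to break outright. C5-C6 drops to a single bond, and C2-O4 drops to a single bond.

Now take the reactants one at a time. Both are the same molecule, `O=C=CCl`: a chain of oxygen, central carbon and chlorine-bearing carbon, joined by two double bonds side by side. The molecule that brings C5 and C6 offers its carbon-carbon double bond: C5 is the carbon with the chlorine and the hydrogen, C6 is the central carbon, and the oxygen on C6 stays out of the bond changes. The other molecule, `O=C=CCl`, offers its carbon-oxygen double bond: C2 is the central carbon and O4 is its oxygen.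

Follow the atoms round the product: C5 is tied to C6, C6 to O4, O4 to C2, and C2 to C5, and the loop is closed. The product, `O=[C:6]1[O:4]/[C:2](=C/Cl)[C@@H:5]1Cl`, has a four-membered ring of three carbons and one oxygen. In it C6 bears two oxygens, O4 in the ring and the doubly bonded oxygen it started with. C5 keeps its chlorine and its hydrogen and has become a stereocentre. C2 keeps a double bond to the carbon with the other chlorine, and that double bond now stands outside the ring. A single saddle point separates the complex of the two molecules from this ring, and the height of that saddle is the number you asked about.

Energies are electronic, at B3LYP-D3(BJ)/def2-SVP; the barrier is counted from the complex of the two partners; each number in a solvent rests on single points at the gas-phase geometries and is set against the gas phase; 0.5 kcal/mol or less counts as about the same. The atoms to watch at the saddle point are C5, C2, C6 and O4. For this step the calculation gives a barrier of 18.6 kcal/mol in the gas phase. In acetonitrile the conductor-like model lowers the barrier by 2.1 kcal/mol and SMD lowers it by 2.5 kcal/mol. In toluene the conductor-like model lowers the barrier by 1.2 kcal/mol and SMD lowers it by 1.4 kcal/mol. In the conductor-like model the barrier comes out 0.9 kcal/mol lower in acetonitrile than in toluene. The charges are IAO charges. The labelled atoms as drawn are C5, the chlorine-bearing carbon, and C6, the central carbon, of one molecule, with C2, the central carbon, and O4, its oxygen, of the other; at them C5-C2 forms, C6-O4 forms, C5-C6 drops to a single bond and C2-O4 drops to a single bond. Signs aside, the labelled atoms bear about as much charge at the transition state as at the reactant end of the path. Of every 100 steps computed alike whose labelled atoms bear about as much charge, signs aside, at the transition state, acetonitrile in the conductor-like model lowers the barrier in 51, leaves it about the same in 33 and raises it in 16: this step is one of the 51 with the lower barrier; in SMD acetonitrile lowers this step's barrier.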